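How high is the barrier of the step `CC[C:2]1([C:7](C)=O)[CH:9]=[CH:8][CH:4]=[CH:3]1>>CC[C:2]1=[CH:3][CH:4]=[CH:8][C@@H:9]1[C:7](C)=O`, and what does its transition state look like?

The forecaster could see the structures, the bonds that change, the level and the medium, but it could see no number of the calculation. The reactant is a five-membered carbon ring. C2 is its one saturated ring carbon, and it bears an ethyl group and an acetyl group, whose carbonyl carbon is C7. The ring neighbours of C2 are C3 and C9. The double bonds are drawn between C9 and C8 and between C4 and C3. In the product C7 stands on C9, and C2 keeps the ethyl group. As drawn, C7-C9 forms and C7-C2 breaks. C2-C3 and C8-C4 rise to double bonds, and C9-C8 and C4-C3 drop to single bonds.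

As drawn, from left to right, this step is a [1,5]-sigmatropic shift of an acyl group around a cyclopentadiene ring.

The forecaster pictured C7 at the transition state roughly symmetric between C2 and C9. It reasoned that the carbonyl oxygen would help the shift by accepting electron density from the diene. The forecaster reasoned that the step would be concerted, with six electrons and no charge separation. It expected the carbonyl group to stabilise the bridged transition state and to bring the barrier down. The forecaster judged that both partial bonds would lie between a normal single bond and a nonbonded contact. It expected the breaking bond C7-C2 to be a little shorter than the forming bond C7-C9. The forecaster concluded that nearly equal distances and a small reaction energy would make the transition state central.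

Now to the calculation, with the structure of the saddle point taken up before its energy. The search locates a saddle point with a single imaginary frequency of 504i cm-1, and the path has a single stage.

The bond that breaks begins as C7-C2 measuring 1.56 Å at the reactant end of the path. Next comes C7-C2 measuring 1.92 Å at the transition state. The forecast of 2.15 Å for C7-C2 turned out 0.23 Å too long.

The bond that forms is best read from the other end, with C7-C9 measuring 1.54 Å at the product end of the path. Against that stands C7-C9 measuring 1.92 Å at the transition state. The forecast of 2.20 Å for C7-C9 turned out 0.28 Å too long. Side by side, C7-C9 at the transition state, 1.92 Å, and C7-C2, 1.92 Å, are about the same.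

How far have the bonds come at the saddle point? Charges are IAO charges and bond orders are Wiberg bond orders in the IAO basis, at B3LYP-D3(BJ)/def2-SVP. The two changing bonds at C7 show C7-C2 with a bond order of 0.42 at the transition state and C7-C9 with a bond order of 0.42. The new double bonds of the ring appear as C2-C3 with a bond order of 1.31 and C8-C4 with a bond order of 1.42. The old double bonds of the ring appear as C9-C8 with a bond order of 1.35 and C4-C3 with a bond order of 1.45. C7-C9 makes up 53% of the stretching of the two forming and breaking bonds in the imaginary mode, and C7-C2 makes up 47% of the stretching of the two forming and breaking bonds in the imaginary mode. C7-C2 has covered 54% of the way to its product bond order at the transition state, and C7-C9 has covered 44% of the way to its product bond order. On average the two forming and breaking bonds stand at 49% of their change in bond order. On the shape of the saddle point, the blind forecast that the transition state would be central holds: the transition state is central.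

The energy question remains. The setting, unless another is named: electronic energy, ωB97M-V/def2-TZVP//B3LYP-D3(BJ)/def2-SVP, the gas phase, with a barrier measured from the minimum at the reactant end of the path. The step comes with a reaction energy of -2.7 kcal/mol in electronic energy between the minima at the two ends of the path at ωB97M-V/def2-TZVP//B3LYP-D3(BJ)/def2-SVP in the gas phase. As a check on the medium, going from the gas phase to the SMD (solvation model based on density) continuum model of acetonitrile at B3LYP-D3(BJ)/def2-SVP, in electronic energy, moves the barrier, counted from the reactant at its lowest located minimum, by 0.4 kcal/mol: the two values count as about the same. Level after level on the same structures (the saddle point and the minima on both sides, from B3LYP-D3(BJ)/def2-SVP), the barrier in electronic energy above the minimum at the reactant end of the path in the gas phase reads 19.1 kcal/mol at B3LYP-D3(BJ)/def2-SVP, 18.1 kcal/mol at B3LYP/6-31G(d), 20.1 kcal/mol at M06-2X/6-31G(d), 19.9 kcal/mol at M06-2X/def2-TZVP and 21.7 kcal/mol at ωB97M-V/def2-TZVP. The blind forecast of 22.0 kcal/mol for the barrier in electronic energy above the minimum at the reactant end of the path at ωB97M-V/def2-TZVP//B3LYP-D3(BJ)/def2-SVP in the gas phase turned out 0.3 kcal/mol too high, which counts as a hit.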